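What can be read off the drawings before anything is claimed? The isopropyl member is drawn as `CC(C)[C:8]([C:4](C)=[O:2])=[C:9]=[O:5].CO[C:3]#[CH:1]>>CO[c:3]1[c:9](=[O:5])[c:8](C(C)C)[c:4](C)[o:2][cH:1]1`, and the 3-pyridyl member as `C[C:4](=[O:2])[C:8](c1cccnc1)=[C:9]=[O:5].CO[C:3]#[CH:1]>>CO[c:3]1[c:9](=[O:5])[c:8](-c2cccnc2)[c:4](C)[o:2][cH:1]1`. Both start from the same alkyne, `[CH:1]#[C:3]OC`, which carries the methoxy group on C3 and a hydrogen on C1. In the other partner, C8 is joined to the ketene carbon C9, which bears O5, and to C4, which bears O2 and a methyl group. Two bonds must form, O2-C1 and C9-C3. The drawn product holds a six-membered ring.

Where, then, does the one change sit? It sits on C8. No new bond forms at C8 itself, but that atom stands next to C9, one end of a new bond. The isopropyl group is attached through a saturated carbon. The 3-pyridyl group is attached through a ring carbon that is not next to the ring nitrogen.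

What should this swap do to the barrier? The forecaster reasoned that the 3-pyridyl ring would draw electron density away from C9 and help the attack by C3. The isopropyl group was thought to make C9 a poorer electrophile and to get in the way of the incoming alkyne. The forecaster concluded that the 3-pyridyl member would have the lower barrier and put a figure on the gap.

Unless something else is named, an energy here is an electronic energy at ωB97M-V/def2-TZVP on geometries from B3LYP-D3(BJ)/def2-SVP in the gas phase, and a barrier is counted from the separated molecules. On the direction, the blind forecast that the 3-pyridyl member would have the lower barrier holds: the barrier in electronic energy above the separated molecules at ωB97M-V/def2-TZVP//B3LYP-D3(BJ)/def2-SVP in the gas phase for the 3-pyridyl member, 25.5 kcal/mol, is lower than that for the isopropyl member, 27.9 kcal/mol. The blind forecast of 1.5 kcal/mol for the gap by which the 3-pyridyl member would lie below the other, both barriers taken in electronic energy above the separated molecules at ωB97M-V/def2-TZVP//B3LYP-D3(BJ)/def2-SVP in the gas phase, came out 0.9 kcal/mol too small, which counts as a hit.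

What separates the two barriers, stated without any forecast attached? The barrier in electronic energy above the separated molecules at ωB97M-V/def2-TZVP//B3LYP-D3(BJ)/def2-SVP in the gas phase of the isopropyl member lies 2.4 kcal/mol above that of the 3-pyridyl member.

A gap in energy does not yet describe the structures at the saddle point, and those have to be examined member by member. The bond orders are of Wiberg's kind, in the IAO basis, at B3LYP-D3(BJ)/def2-SVP. Where on the path do the two saddle points stand? The transition state is early in both members.

The changed group stands one atom from C9, and the bond to examine is C9-C3, then O2-C1. How far has each come in each member? The two members are about the same in the mean share of their change in bond order that the two forming bonds have made, the share of its change in bond order that O2-C1 has made and the share of its change in bond order that C9-C3 has made, all at the transition state. Within the 3-pyridyl member, at the transition state of the 3-pyridyl member, C9-C3 is further along than O2-C1.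

How evenly do the two forming bonds change in each member? The synchronicity at the transition state of the isopropyl member, 0.76, is larger than that at the transition state of the 3-pyridyl member, 0.70.

Where does the step end once the ring has closed? The reaction energy in electronic energy between the separate, relaxed molecules of the two sides at ωB97M-V/def2-TZVP//B3LYP-D3(BJ)/def2-SVP in the gas phase for the isopropyl member, -59.8 kcal/mol, is higher than that for the 3-pyridyl member, -62.6 kcal/mol.

One doubt remains. Does the order of the two barriers hang on the method? The barrier in electronic energy above the separated molecules at B3LYP-D3(BJ)/def2-SVP in the gas phase for the 3-pyridyl member, 19.1 kcal/mol, is lower than that for the isopropyl member, 21.0 kcal/mol.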